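The forecaster thought at once of what the drawing asks of its atoms. Here is the drawing, with the reacting atoms labelled: `N#CC[N:9]=[N+:6]=[N-:7].CCC[C:1]1=[CH:4]CCC1>>CCC[C@:1]12CCC[C@H:4]1[N:9](CC#N)[N:6]=[N:7]2`. As drawn, from left to right, this step is a 1,3-dipolar cycloaddition of an azide to an alkene. Partner A is `N#CC[N:9]=[N+:6]=[N-:7]`, which bears N6, N7 and N9, and partner B is `CCC[C:1]1=[CH:4]CCC1`, which bears C1 and C4.

Start with what can be read straight off the drawing. In partner A the three nitrogens stand in a row, N9 joined to N6 and N6 joined to N7, and N9 carries the cyanomethyl group. Partner B is a ring of five carbons with one double bond, between C1 and C4. C1 carries the propyl group and no hydrogen, while C4 carries one hydrogen. Two bonds form, N9-C4 and N7-C1. The atoms N9, N6, N7, C1 and C4 close into a new ring of five, and C1 and C4 are shared with the old carbon ring. N9-N6 drops to a single bond and C4-C1 drops to a single bond. C1 ends up joined to N7, the propyl group and two ring carbons. The formal charges on N6 and N7 are gone in the product.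

The forecaster reasoned that the cyano group would pull electron density out of the azide. It reasoned that the three alkyl substituents on the double bond would make partner B the donor. The forecaster judged that nothing here was activated enough to make the addition fast. The forecaster concluded that a ring alkene of this kind and an alkyl azide should be sluggish partners, with a high barrier to match. The lengths at the saddle point came next in its thinking. The forecaster reasoned that the propyl group on C1 should enlarge the donor orbital mostly at C4. It expected N9-C4 to be the shorter of the two forming bonds and N7-C1 the longer. The forecaster assumed that each forming bond would have come roughly midway and that the reaction would be moderately exergonic. The forecaster concluded that the transition state should sit midway along the path.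

Now for the calculation. Along the path the bonds change in one stage. Take the two forming bonds at the saddle point. On the side of the ring hydrogen, the optimised structure has N9-C4 measuring 2.24 Å at the transition state. The forecast of 2.12 Å for N9-C4 turned out 0.12 Å too short, which counts as a hit. On the propyl side, the same structure has N7-C1 measuring 2.16 Å. At C1, the forecast of 2.28 Å for N7-C1 turned out 0.12 Å too long, which counts as a hit. But the guess that N9-C4 would be the shorter of the two forming bonds at the saddle point does not hold. The finished ring has N9-C4 measuring 1.47 Å at the product end of the path and N7-C1 measuring 1.50 Å.

A second yardstick comes next: the charges are IAO charges and the bond orders are of Wiberg's kind, in the IAO basis, at B3LYP-D3(BJ)/def2-SVP. At the saddle point the new bonds show N9-C4 with a bond order of 0.28 at the transition state and N7-C1 with a bond order of 0.33. The two bonds drawn double in the reactants and single in the product show N9-N6 with a bond order of 1.39 and C4-C1 with a bond order of 1.50, and the remaining pair of nitrogens shows N6-N7 with a bond order of 2.10. Measured against the two ends of the path, N9-C4 stands at 29% of its change in bond order, and N7-C1 stands at 34% of its change in bond order. The two forming bonds have made 31% of their change in bond order on average. The blind forecast that the transition state would be central does not hold: this is an early transition state.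

A chemist would also want to know where the charge sits on the atoms that meet. The ring carbon with the hydrogen has -0.17 e on C4 at the reactant end of the path, set beside -0.10 e on C4 at the transition state. The nitrogen that reaches it has -0.29 e on N9 at the reactant end of the path, set beside -0.24 e on N9 at the transition state. Counted over the whole molecule, partner A has taken up 0.13 e of charge at the transition state. The frontier orbitals involved are the HOMO of partner B at -6.3 eV at B3LYP-D3(BJ)/def2-SVP and the LUMO of partner A at -1.6 eV at B3LYP-D3(BJ)/def2-SVP. Of the two ways of pairing the orbitals, the gap from the HOMO of partner B to the LUMO of partner A at B3LYP-D3(BJ)/def2-SVP, 4.7 eV, is smaller than the gap from the HOMO of partner A to the LUMO of partner B at B3LYP-D3(BJ)/def2-SVP, 8.5 eV.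

Energy is the remaining question, and it needs its terms: what follows is free energy (low modes after Grimme, 1 atm) at ωB97M-V/def2-TZVP on geometries from B3LYP-D3(BJ)/def2-SVP in the gas phase, with each barrier counted from the complex of the two partners, wherever nothing else is named. Across the whole step the calculation gives a reaction energy of -25.4 kcal/mol at ωB97M-V/def2-TZVP//B3LYP-D3(BJ)/def2-SVP in the gas phase, in free energy (low modes after Grimme, 1 atm), between the minima at the two ends of the path. The continuum media come next. The barrier, counted from the separated molecules, rises by 1.4 kcal/mol on the way from the gas phase into a conductor-like polarizable continuum model of acetonitrile, at B3LYP-D3(BJ)/def2-SVP, in electronic energy. The barrier, counted from the separated molecules, moves by 0.4 kcal/mol on the way from the gas phase into the SMD (solvation model based on density) continuum model of acetonitrile, at B3LYP-D3(BJ)/def2-SVP, in electronic energy: the two values count as about the same. Two further media stand beside those. The barrier, counted from the separated molecules, moves by 0.8 kcal/mol on the way from the gas phase into a conductor-like polarizable continuum model of toluene, at B3LYP-D3(BJ)/def2-SVP, in electronic energy: the two values count as about the same. The barrier, counted from the separated molecules, moves by 0.0 kcal/mol on the way from the gas phase into the SMD (solvation model based on density) continuum model of toluene, at B3LYP-D3(BJ)/def2-SVP, in electronic energy: the two values count as about the same. That leaves the height of the climb itself, taken level by level. Keeping the structures of the saddle point and of the minima on both sides as B3LYP-D3(BJ)/def2-SVP gave them, the barrier in free energy (low modes after Grimme, 1 atm) above the complex of the two partners in the gas phase is 18.7 kcal/mol at B3LYP-D3(BJ)/def2-SVP, 20.3 kcal/mol at B3LYP/6-31G(d), 21.2 kcal/mol at B3LYP-D3(BJ)/def2-TZVP, 25.4 kcal/mol at ωB97X-D/def2-TZVP and 23.7 kcal/mol at ωB97M-V/def2-TZVP. The blind forecast of 29.0 kcal/mol for the barrier in free energy (low modes after Grimme, 1 atm) above the complex of the two partners at ωB97M-V/def2-TZVP//B3LYP-D3(BJ)/def2-SVP in the gas phase turned out 5.3 kcal/mol too high.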